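Start at the reactant end of the path, where no bond has started to change and the molecule is `[C-]#[N+]c1ccc(COC(C)=O)cc1`. With its reacting atoms labelled, the whole step is `CC(=O)OCc1cc[c:2]([N+:6]#[C-:8])cc1>>CC(=O)OCc1cc[c:2]([C:8]#[N:6])cc1`. The step drawn here, read from left to right, is a rearrangement of an isocyanide to a nitrile.

Take the reactant the way a synthetic chemist reads a drawing. It is a benzene ring with two groups on it, set opposite each other in the para relationship. The ring has six carbons, and four of them carry one hydrogen each. One of the two groups is a methylene unit bonded through oxygen to a carbonyl carbon, and that carbonyl carbon bears a methyl group: this is the ester group. The other group is the reacting one. Ring carbon C2 is bonded to nitrogen N6, and N6 is joined by a triple bond to the terminal carbon C8. As drawn, N6 carries a formal positive charge and C8 a formal negative charge. C8 has N6 as its one neighbour.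

What sits next to the reacting atoms? C2 has two ring carbons beside it, each bearing a hydrogen, and neither of them holds a substituent. The ester group stands across the ring from C2.

Now the other end of the arrow, `CC(=O)OCc1cc[c:2]([C:8]#[N:6])cc1`. The ring, the methylene unit and the ester group appear there just as in the reactant, in the same para arrangement. C2 now holds C8 in place of N6, and N6 has become the end atom of a cyano group. N6 and C8 are bonded to each other by a triple bond on both sides of the arrow, and the formal charges are gone from the drawing.

So one bond forms and one breaks: C2-C8 forms and C2-N6 breaks. Both changes happen at C2, which holds one substituent bond of this kind in each structure, to nitrogen on the left and to carbon on the right. C8 starts with one neighbour and ends with two, C2 and N6. N6 starts with two neighbours and ends with one. No hydrogen moves, and no atom enters or leaves: reactant and product are isomers.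

How far a bond has come means the share that it has made of its change in Wiberg bond order between the path's two ends; energies are electronic, at B3LYP-D3(BJ)/def2-SVP, in the gas phase, counted from the minimum at the reactant end of the path. 42.2 kcal/mol is the barrier, -19.2 kcal/mol the reaction energy. The saddle point has C2-C8 at 1.64 Å (bond order 0.68) and C2-N6 at 1.78 Å (bond order 0.45). At the saddle point the two forming and breaking bonds have come 60% of their way on the mean; its class, 195 steps computed alike, has a median of 61%, with eight of ten from 53% to 62%: this step lies inside that span. Taken class by class, 87 classes computed alike: the classes' saddle points lie at a median of 27% in the third with the most downhill median reaction energies (-107.9 kcal/mol to -31.5 kcal/mol), 39% in the middle third, 51% in the third at the uphill end (-9.5 kcal/mol to +39.7 kcal/mol); this step's class, at -19.3 kcal/mol, belongs to the middle third; for related steps textbooks know this direction, the more downhill the earlier the saddle point, as the Hammond postulate. In this step's class the bonds have come within 8 points of the class's median in eight of ten or more of the steps: so much to allow for on a next step of the class.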